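Start with what the drawing gives you at the reacting atoms, here in `C=[CH2:7].[H]/N=[C:1](\C)[O:6]O>>[H]/N=[C:1](\C)[CH:7]=C.O[OH:6]`: C1 carries a methyl group, a doubly bonded nitrogen with its own hydrogen, and O6, the inner oxygen of a hydroperoxy group.

A carbon-carbon bond forms, a hydrogen-oxygen bond forms, a carbon-hydrogen bond breaks and a carbon-oxygen bond breaks: this pattern the step shares with the other members of its class, steps that start from two molecules, all from a public data set, all recomputed at one level. Membership goes by the changing bonds and by which of them share an atom, not by what else the molecules bear; the largest member has 10 non-hydrogen atoms.

What are the two molecules? One partner is ethene, with C7 as one of its two doubly bonded carbons; C7 bears H7 and one other hydrogen, and its neighbour is a methylene end. The other partner is a hydroperoxide built on an imine carbon, C1, and the second oxygen, bonded to O6, bears a hydrogen.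

Which bonds change? In the hydroperoxide, C1-O6 breaks. In ethene, C7-H7 breaks. Between the two molecules, C1-C7 forms and O6-H7 forms. Where do these four bonds lie at the saddle point? The reacting atoms C1, C7, H7 and O6 form a ring of four atoms there, and each changing bond is one side of it.

What is new in the products? C1 now bears C7, which is part of a vinyl group, in the place of O6. O6 now bears the former H7, and the second product is hydrogen peroxide.

In this class two molecules meet at the saddle point; level, geometries and harmonic frequencies: B3LYP-D3(BJ)/def2-SVP; ideal gases, 298.15 K, 1 atm each; barriers count from the separated molecules. A Gibbs free energy of activation adds to the electronic barrier the changes in zero-point energy, thermal enthalpy and, times minus the temperature, entropy. This step has an electronic barrier of 75.5 kcal/mol; in free energy it stands at 83.6 kcal/mol: a correction of +8.1 kcal/mol. +11.7 kcal/mol is the entropy term by itself: where two molecules moved and turned freely, one unit does so at the saddle point, and the rest has become vibration. Among 71 steps of this class the correction runs from +6.4 kcal/mol to +9.4 kcal/mol in four cases of five, with +8.2 kcal/mol as its median; the step told here lies inside that range. The rule to carry over: electronic barrier plus 8.2 kcal/mol gives the barrier in free energy, within 1.8 kcal/mol for at least four in five counted steps. Here: 83.7 kcal/mol by the sum, 83.6 kcal/mol by the calculation: 0.1 kcal/mol apart, inside the margin. With the geometries unchanged, a better level, ωB97M-V/def2-TZVP, gives this step an electronic barrier of 82.5 kcal/mol.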